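Question: in the step below, which molecules stand on each side, which bonds between which labelled atoms are new, which are gone, and what sits at the reacting atoms?

Answer: in `Brc1ccc([C:1]#[N+:4][S-:2])cc1.CC(C)(C)[C:5]#[CH:9]>>CC(C)(C)[c:5]1[s:2][n:4][c:1](-c2ccc(Br)cc2)[cH:9]1`, a para-bromophenyl ring sits on C1 and a tert-butyl group sits on C5, while C9 carries a hydrogen. The step drawn here, read from left to right, is a 1,3-dipolar cycloaddition of a nitrile sulfide to an alkyne.

The left side holds two molecules. The first, `[S-:2][N+:4]#[C:1]c1ccc(Br)cc1`, is the nitrile sulfide, with C1 triple-bonded to N4, a formal positive charge on N4 and a formal negative charge on S2. The second, `[CH:9]#[C:5]C(C)(C)C`, is a terminal alkyne: C5 and C9 share the triple bond, and C9 is the chain end.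

The right side holds one molecule, `CC(C)(C)c1cc(-c2ccc(Br)cc2)ns1`, an isothiazole. Its ring has five members: one sulfur, one nitrogen and three carbons. It carries no formal charges.

Two bonds form, and both are new on the product side. C1-C9 joins the nitrile carbon to the terminal carbon of the alkyne. S2-C5 joins the sulfur to the carbon bearing the tert-butyl group. The drawing marks no bond as breaking, but the two triple bonds are gone as triple bonds: C1-N4 and C9-C5 both stand as ring bonds in the product.

The level is B3LYP-D3(BJ)/def2-SVP in the gas phase, for geometries and harmonic frequencies too; both reaction energies are differences between the separate, relaxed molecules of the two sides, product side less reactant side; throughout this class two molecules become one. This step's reaction energy: -81.5 kcal/mol in electronic energy, -77.3 kcal/mol with zero-point energy; the correction is +4.2 kcal/mol. Every vibration keeps some energy even at absolute zero, its zero-point energy; one molecule made from two has more vibrations than the two had together. Whatever the class, over 22,029 computed steps in which two molecules become one, the largest with 28 non-hydrogen atoms, the middle one of the corrections is +4.5 kcal/mol; four in five stay between +3.4 kcal/mol and +5.6 kcal/mol; where no class is known, add 4.5 kcal/mol to the electronic reaction energy and keep a margin of 1.1 kcal/mol. That margin comes from the classes counted, most of them cycloadditions, and holds less often outside them. Within the class, over 396 counted steps, the correction has its median at +4.1 kcal/mol; +3.6 kcal/mol to +4.8 kcal/mol holds four of five; this step's own correction lies inside that range. To estimate the reaction energy with zero-point energy of a further step of this class, add 4.1 kcal/mol to its electronic reaction energy and allow 0.7 kcal/mol, that range's farthest reach from its median; both margins are on the correction between the two kinds of energy, neither on the level's own error. For this step the count of molecules alone leads to -77.0 kcal/mol, the calculation to -77.3 kcal/mol: a gap of 0.3 kcal/mol, inside the count's margin of 1.1 kcal/mol. With the class known, -81.5 kcal/mol plus 4.1 kcal/mol comes to -77.4 kcal/mol, which leaves 0.1 kcal/mol to the computed -77.3 kcal/mol, inside the class's margin of 0.7 kcal/mol; the nearer estimate is the class's.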